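Start with the bonds that have to be made and broken, and read them off the reaction as drawn: `Clc1cccc([C:5](=[O:7])[SiH3:6])c1>>Clc1cccc([C:5][O:7][SiH3:6])c1`. The step drawn here, read from left to right, is a 1,2-shift of silicon from carbon to oxygen in an acylsilane. What do you have on the left? A single neutral molecule, whose carbonyl carbon C5 is double-bonded to O7 and singly bonded to the silicon atom Si6. And on the right? Again a single neutral molecule, an isomer of the one on the left, with O7 now bridging C5 and Si6. Which bond is new on the product side? Si6-O7 forms. Which bond is gone? Si6-C5 breaks. What about the bond between the carbon and the oxygen? C5-O7 drops to a single bond. Now count the bonds at C5 on the right: the drawing gives it two, with no hydrogen and no formal charge. What does that make it? A carbene carbon. What else sits at the reacting atoms? Si6 carries three hydrogens. C5 carries a benzene ring, and that ring has a chlorine at the meta position. A reaction energy here is the product side's energy less the reactant side's, taken between the reactant and the product, each at its lowest located minimum; a single level serves throughout, B3LYP-D3(BJ)/def2-SVP in the gas phase, for geometries and harmonic frequencies too; the class is one in which one molecule becomes another. This step's reaction energy: 33.0 kcal/mol in electronic energy, 32.7 kcal/mol with zero-point energy; the correction is -0.3 kcal/mol. The correction is a change in zero-point energy, the energy that every vibration keeps even at absolute zero: no molecule is gained or lost here, so the correction reflects stiffer or softer vibrations, not more or fewer of them. Across all classes, over 14,077 computed steps in which one molecule becomes another (none larger than 26 non-hydrogen atoms), the correction has a median of 0.0 kcal/mol, and four in five lie between -0.9 kcal/mol and +1.8 kcal/mol; for a step whose class is not counted, that gives: the electronic reaction energy as it stands, margin 1.8 kcal/mol. -0.7 kcal/mol is the median correction of 105 counted steps of this one class; four in five of them lie from -0.9 kcal/mol to -0.3 kcal/mol; this step lies at the upper end of that range. To estimate the reaction energy with zero-point energy of a further step of this class, take 0.7 kcal/mol off its electronic reaction energy and allow 0.4 kcal/mol, that range's farthest reach from its median; such a margin covers the correction alone and says nothing of how accurate either reaction energy is. Worked on this step, the rule by the count of molecules keeps 33.0 kcal/mol; computed: 32.7 kcal/mol; 0.3 kcal/mol apart, inside the count's margin of 1.8 kcal/mol. Worked with the class's median, 33.0 kcal/mol less 0.7 kcal/mol comes to 32.3 kcal/mol, 0.4 kcal/mol from the computed 32.7 kcal/mol, inside the class's margin of 0.4 kcal/mol; of the two the rule by the count of molecules lands nearer.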